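This case has to begin with what the forecaster had in hand and what it lacked. It had the structures, the bonds that change, the level, the medium and the question, and it had none of the calculation's numbers. The step as drawn is `CS[C:8]1=[CH:7][C@:9]2(C)[CH:10]=[CH:1][C@H:4]1[C:6](=O)[O:3]2>>CS[c:8]1[cH:4][cH:1][cH:10][c:9](C)[cH:7]1.O=[C:6]=[O:3]`. As drawn, from left to right, this step is a retro-Diels-Alder loss of carbon dioxide from the bicyclic adduct of a 2-pyrone and an alkyne.

The reactant holds a six-membered carbon ring spanned by a lactone bridge. The bridge runs from C4 through the carbonyl carbon C6 and on through O3 to C9. C8 bears the methylthio group, C9 bears the methyl group, and the ring carries two double bonds, C8-C7 and C1-C10. The bonds C4-C6 and C9-O3 break, the bridge leaves as carbon dioxide, and the ring carbons remain as the aromatic ring of the product. The drawing leaves two questions open: how high the barrier is, and how far each of the two bonds has stretched at the transition state.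

From these structures the forecaster reasoned that both bonds would break together in one concerted event. It reasoned that the driving force would be large because the bicyclic framework would be released and the ring would become aromatic. The transition state should then come early, and both bonds should be stretched only moderately. The two bonds were expected to break to different extents. The forecaster argued that lengthening C4-C6 would feed delocalization from C8 and C1 into the growing aromatic system, with assistance from sulfur. It thought that cleavage of C9-O3 would be helped by the departing carbonyl fragment, but that the oxygen would keep its electrons more locally. The forecaster concluded that C4-C6 should be the more advanced bond and that C9-O3 should lag. On the barrier, the forecaster reasoned that ordinary single bonds would be breaking and that no charge separation would be needed. It thought that the need to loosen two bonds at once would still cost energy. The forecaster assumed that the methylthio group and the methyl group would donate mildly and would lower the barrier a little.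

Now the calculation. It locates a saddle point with a single imaginary frequency of 407i cm-1. The path has a single stage. Energies are given in electronic energy at ωB97M-V/def2-TZVP//B3LYP-D3(BJ)/def2-SVP in the gas phase, unless something else is named, and a barrier is counted from the reactant at its lowest located minimum. The height of that saddle point comes out as a barrier of 15.1 kcal/mol in electronic energy above the reactant at its lowest located minimum at ωB97M-V/def2-TZVP//B3LYP-D3(BJ)/def2-SVP in the gas phase. The blind forecast of 27.0 kcal/mol for the barrier in electronic energy above the reactant at its lowest located minimum at ωB97M-V/def2-TZVP//B3LYP-D3(BJ)/def2-SVP in the gas phase came out 11.9 kcal/mol too high.

The geometry comes next. The optimised structures place C4-C6 at 1.55 Å at the reactant end of the path and C4-C6 at 1.67 Å at the transition state. The forecast of 2.25 Å for C4-C6 came out 0.58 Å too long. The carbon-oxygen bond appears with C9-O3 at 1.49 Å at the reactant end of the path and C9-O3 at 1.94 Å at the transition state. The forecast of 2.00 Å for C9-O3 came out 0.06 Å too long, which counts as a hit.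

How far has each bond come on its way to the product? The bond orders are of Wiberg's kind, in the IAO basis and the charges are IAO charges, at B3LYP-D3(BJ)/def2-SVP. The two ring bonds drawn double in the reactant stand at a bond order of 1.79 for C1-C10 at the transition state and a bond order of 1.63 for C8-C7. The ring bonds at C4 show a bond order of 1.06 for C4-C1 and a bond order of 1.05 for C4-C8. The ring bonds at C9 show a bond order of 1.10 for C10-C9 and a bond order of 1.17 for C9-C7. Within the leaving bridge, the computed structure has a bond order of 1.37 for O3-C6.

That leaves the two breaking bonds. The bond order of C4-C6 at the transition state, 0.74, is larger than that of C9-O3, 0.43. C4-C6 has made 19% of its change in bond order at the transition state, and C9-O3 has made 49% of its change in bond order. Of the stretching of the two breaking bonds in the imaginary mode, C9-O3 makes up 73%. Along the path C4-C6 lags behind C9-O3. The blind forecast that C4-C6 would be the more advanced bond does not hold. On average the two breaking bonds stand at 34% of their change in bond order at the transition state. The blind forecast that the transition state would be early holds: the transition state is early.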